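In `CN(C)C(=O)c1ccc([C:8]2=[CH:5][C:9](=[O:7])[C:6](=[O:10])[O:4]2)cc1>>CN(C)C(=O)c1ccc([C:8]([CH:5]=[C:9]=[O:7])=[O:4])cc1.[C-:6]#[O+:10]` the bonds that have to break are O4-C6 and C6-C9, and no new pair of atoms has to be joined.

The step drawn here, read from left to right, is a loss of carbon monoxide from a furan-2,3-dione to an alpha-oxoketene.

What is the molecule on the left? The reactant `CN(C)C(=O)c1ccc([C:8]2=[CH:5][C:9](=[O:7])[C:6](=[O:10])[O:4]2)cc1` contains a five-membered ring with one oxygen in it. Starting from that oxygen, O4, the ring runs through C8, C5, C9 and C6 and closes on O4 again. C5-C8 is the ring's carbon-carbon double bond. C9 carries O7 as a ketone oxygen. C6 carries O10 as a carbonyl oxygen and stands between C9 and O4, as the carbonyl carbon of a cyclic ester.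

What stands on the right? Two molecules. One is `[C-:6]#[O+:10]`, carbon monoxide, built from C6 and O10, with the formal negative charge on C6 and the formal positive charge on O10. The other is `CN(C)C(=O)c1ccc([C:8]([CH:5]=[C:9]=[O:7])=[O:4])cc1`, an open chain: C8 is now a ketone carbon with O4 as its oxygen, C5 links it to C9, and C9 is the ketene carbon, doubly bonded to C5 and to O7.

What do the drawn bonds do where their atoms stay joined? O4-C8 rises to a double bond. C5-C8 drops to a single bond. C9-C5 rises to a double bond. C6-O10 rises to a triple bond.

What sits at the reacting atoms? C8 carries a benzene ring, and the position para to C8 on that ring carries the dimethylamide group. C5 carries one hydrogen. C9 and C6 carry no hydrogen.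

One set of geometries, optimised at B3LYP-D3(BJ)/def2-SVP, serves both levels; the energies are electronic, in the gas phase; a reaction energy is the difference between the separate, relaxed molecules of the two sides. At B3LYP/def2-SVP this step's reaction energy is 19.3 kcal/mol; at B3LYP-D3(BJ)/def2-SVP it is 22.3 kcal/mol; the shift is +3.0 kcal/mol. Over 350 counted steps of this class, the shift has its median at +3.0 kcal/mol; +2.6 kcal/mol to +3.2 kcal/mol holds eight of ten; this step is among those counted and lies inside that span. With a further step of this class in hand, add 3.0 kcal/mol to the value at B3LYP/def2-SVP, and the result estimates its reaction energy at B3LYP-D3(BJ)/def2-SVP, give or take 0.4 kcal/mol, as far as that span reaches from the median; it is the shift's spread that the margin measures: how near either level comes to the true value is another matter. On this step 19.3 kcal/mol plus 3.0 kcal/mol gives 22.3 kcal/mol, which is the value computed at B3LYP-D3(BJ)/def2-SVP to the tenth. This step's reaction energy is better taken from ωB97M-V/def2-TZVP, which on the same geometries gives +14.1 kcal/mol.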